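Which bonds have to be made and broken in `C[SiH:2](C)[C:1](c1ccc(Cl)cc1)=[O:4]>>C[SiH:2](C)[O:4][C:1]c1ccc(Cl)cc1`? Si2-O4 has to be made, and Si2-C1 has to be broken. The step drawn here, read from left to right, is a 1,2-shift of silicon from carbon to oxygen in an acylsilane. What do you have on the left? The acylsilane `C[SiH:2](C)[C:1](=[O:4])c1ccc(Cl)cc1`. Its silicon, Si2, carries two methyl groups and one hydrogen, and its fourth neighbour is C1. And C1? It is a carbonyl carbon: O4 is joined to it by a double bond, and its third neighbour is a benzene ring that bears a chlorine para to C1. Now look at the right side, `C[SiH:2](C)[O:4][C:1]c1ccc(Cl)cc1`. Here O4 has two neighbours, Si2 and C1, and C1-O4 drops to a single bond. What does that leave at C1? You count two neighbours, O4 and a carbon of the ring, with no hydrogen and no formal charge drawn. C1 is the carbene carbon of a siloxycarbene.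

Nothing was optimised in a solvent model: the gas-phase geometries are kept, and the energy in such a model is computed on them as they are; every barrier is taken from the reactant at its lowest located minimum; barriers are told in electronic energy, at B3LYP-D3(BJ)/def2-SVP. This step's barrier stands at 36.0 kcal/mol in the gas phase and at 36.6 kcal/mol in a conductor-like polarizable continuum model of toluene: the change of medium shifts the barrier by +0.6 kcal/mol. Among the steps counted for the class, 105 in all, eight of ten shifts lie from +0.1 kcal/mol to +0.9 kcal/mol, around a median of +0.5 kcal/mol; this step is one of the counted; it lies within that span. If a further step of this class is in question, add 0.5 kcal/mol to its barrier in the gas phase to estimate the one in the conductor-like model of toluene, the margin being 0.4 kcal/mol, the farthest that the span runs from its median; that margin is on the change of medium alone; more than half of the median shift is margin here (0.4 kcal/mol of 0.5 kcal/mol): the direction carries to a further step, the size much less so. Carried out on this step, the rule gives 36.0 kcal/mol plus 0.5 kcal/mol, that is 36.5 kcal/mol; the calculation in the conductor-like model of toluene gives 36.6 kcal/mol, and that leaves 0.1 kcal/mol, inside the margin; without the 0.5 kcal/mol of the rule the gap is 0.6 kcal/mol. This step's gas-phase barrier is better taken from ωB97M-V/def2-TZVP, which on the same geometries gives 29.0 kcal/mol.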